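How high is the barrier you meet when this molecule turns one of its bonds? Before you get an answer, look at the drawing.

`C(c1cc(ccc1)C(F)(F)F)N1[C@H](CN(CC1=O)C([C@H:7]1[N:1]([CH2:6]SC1)[C:5](=[O:2])[O:4][C:3](C)(C)C)=O)CCc1ccccc1`

You see a five-membered ring that holds sulfur and N1. Outside that ring, N1 carries the carbonyl carbon C5, and C5 carries O2 as its carbonyl oxygen and O4, which leads on to a tert-butyl group. What happens here is a turn around the carbon-nitrogen bond of a carbamate. Nothing forms or breaks here; start and end are drawn alike. Now find the two ring neighbours of N1. C6 is the methylene between N1 and sulfur. C7 is the stereocentre bearing an amide carbonyl, and behind that amide lies a six-membered ring with a trifluoromethyl-substituted benzyl group and a phenylethyl arm. Both energies and geometries were obtained with the neural network potential OrbMol v2.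

The drawing leaves you three questions. Which way do C6 and C7 pass O2? Does N1 keep its shape during the turn? Does the turning bond itself change length?

Take the two ends first. In the form it leaves C6 stands on the side of O2, and in the form it reaches C7 does. In the form it leaves the torsion angle O2-C5-N1-C6 is about -20°, at the saddle point 68°, in the form it reaches about 160°. The torsion angle O2-C5-N1-C7 reads -55° at the saddle, against about -165° in the form it leaves and about 20° in the form it reaches. At the transition state C6 and C7 straddle the carbonyl plane and lean toward O2.

What does N1 do? In the form it leaves the total of the bond angles around N1 is 351°, at the saddle point about 335°, in the form it reaches 349°.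

And the bond? C5-N1 measures 1.43 Å at the transition state, against 1.38 Å in the form it leaves and 1.38 Å in the form it reaches.

Now follow the other atoms on C5. At the saddle point C5-O4 reads 1.33 Å; it is 1.34 Å in the form it leaves and 1.33 Å in the form it reaches. At the transition state C5-O2 reads 1.20 Å; it is 1.21 Å in the form it leaves and 1.21 Å in the form it reaches. The departure from flat about O4-C5 stays at about 5° throughout. The potential imitates ωB97M-V in def2-TZVPD.

Now return to your first question. Energies are gas-phase electronic energy, measured from the starting minimum. The answer is a 14.6 kcal/mol barrier. A single starting conformer underlies the barrier. The end lies 1.9 kcal/mol above the start, and you read 12.7 kcal/mol for the reverse step. A last route belongs on your map. Only one of the two ways over the top was followed.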